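Can you walk me through how these two molecules join, bond by bond?

Gladly. We begin at the reactant end of the path, with the structures themselves: `c1csc([C:2]#[N+:4][O-:5])c1.CS[C:3](C)=[CH2:7]>>CS[C@@:3]1(C)[O:5][N:4]=[C:2](c2cccs2)[CH2:7]1`. As drawn, from left to right, this step is a 1,3-dipolar cycloaddition of a nitrile oxide to an alkene.

Take the nitrile oxide, `c1csc([C:2]#[N+:4][O-:5])c1`, atom by atom. C2 carries the thiophene ring and is drawn with a triple bond to N4. N4 bears a formal positive charge, and O5, bonded to N4, bears a formal negative charge. Now turn to the alkene, `CS[C:3](C)=[CH2:7]`, which has its double bond between C3 and C7. C3 also carries a methyl group and a methylsulfanyl group, and C7 is a methylene end with two hydrogens.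

Now set these beside the product, `CS[C@@:3]1(C)[O:5][N:4]=[C:2](c2cccs2)[CH2:7]1`. Two bonds form, C2-C7 and O5-C3. C7-C3 drops to a single bond. C2-N4 is drawn there as a double bond, and O5-N4 as a single bond. The formal charges on N4 and O5 are gone from the drawing. The product carries a ring of five atoms, running from C3 through O5, N4, C2 and C7 and back to C3. The two new bonds, C2-C7 and O5-C3, are what we will follow along the path.

Two conventions come next, and then we walk. The setting, unless another is named: electronic energy, B3LYP-D3(BJ)/def2-SVP, the gas phase, with a barrier measured from the complex of the two partners. The bond orders are of Wiberg's kind, in the IAO basis.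

Where on the path does the transition state lie? The transition state lies at 25% of the stretch of the path in which the bonds change. The climb to that saddle point comes out as a barrier of 15.0 kcal/mol in electronic energy above the complex of the two partners at B3LYP-D3(BJ)/def2-SVP in the gas phase. Beside it stands a barrier of 17.3 kcal/mol in electronic energy above the complex of the two partners at ωB97M-V/def2-TZVP//B3LYP-D3(BJ)/def2-SVP in the gas phase.

How far have the forming bonds come there? The two forming bonds have made 23% of their change in bond order at the transition state, on average: by that measure (under 40% early, over 60% late) it is early; where it lies on the way, in per cent of the stretch, is another measure.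

What about their order: do C2-C7 and O5-C3 change together, or one after the other? Along the path C2-C7 changes before O5-C3. C2-C7 is half changed at 36% of the stretch of the path in which the bonds change, and O5-C3 is half changed at 62% of that stretch. Along the path the bonds change in one stage.

Look now at C2-C7 and O5-C3 again: at 49% of the stretch of the path in which the bonds change, the electronic energy at B3LYP-D3(BJ)/def2-SVP in the gas phase is 5.3 kcal/mol above the complex of the two partners, with C2-C7 at 1.81 Å (bond order 0.73), O5-C3 at 2.34 Å (0.36).

Stay with O5-C3 and C2-C7: at 100% of that stretch the energy is -31.9 kcal/mol, with C2-C7 at 1.53 Å (bond order 0.98), O5-C3 at 1.57 Å (0.84).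

The point at 100% of that stretch is not the path's end: its energy stands 5.4 kcal/mol above the minimum at the product end of the path. The step has a reaction energy that comes to -37.3 kcal/mol in electronic energy between the minima at the two ends of the path at B3LYP-D3(BJ)/def2-SVP in the gas phase. On the same geometries the more reliable ωB97M-V/def2-TZVP gives this step a reaction energy of -47.5 kcal/mol.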